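`C/[N:2]=[N+:5](\C)[N-:7]C(=O)C(F)(F)F.C[C:1](CC#N)=[CH2:6]>>C[N:2]1[N:5](C)[N:7](C(=O)C(F)(F)F)[C@:1](C)(CC#N)[CH2:6]1`

`CC(=O)[N-:7]/[N+:5](C)=[N:2]/C.C[C:1](CC#N)=[CH2:6]>>CC(=O)[N:7]1[N:5](C)[N:2](C)[CH2:6][C@:1]1(C)CC#N`

As drawn, from left to right, either reaction is a 1,3-dipolar cycloaddition of an azimine to an alkene.

Same in both: the alkene and the three-nitrogen backbone of the azimine. The alkene has a terminal methylene carbon, C6, doubly bonded to C1, and C1 bears a methyl group and a cyanomethyl group. The azimine is a chain of three nitrogens, N2, N5 and N7. N2 has a methyl group and a double bond to N5. N5 has a methyl group and the formal plus charge. N7, singly bonded to N5, has the formal minus charge.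

The trifluoroacetyl member and the acetyl member make the same two new bonds: N2-C6 forms and N7-C1 forms. No bond is drawn as breaking. N2-N5 drops to a single bond, and so does C6-C1.

The one group changed is the acyl group on N7: a trifluoroacetyl group in the trifluoroacetyl member, an acetyl group in the acetyl member. Its carbonyl carbon is bonded directly to N7, an atom that gains a bond in N7-C1. The actual swap, three fluorines for three hydrogens, sits on the carbon beyond that carbonyl carbon.

Each product is a neutral, saturated ring of five atoms: three nitrogens in a row and two carbons. In it the acyl group stays on N7, and C1 keeps its methyl and cyanomethyl groups.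

Either member's barrier starts from the separated molecules; the numbers compared are electronic energies in the gas phase; both levels are asked on one set of geometries, optimised at B3LYP-D3(BJ)/def2-SVP; at 1.0 kcal/mol or less a gap counts as too close to call. Each member's transition state is the endo one; the exo paths are not compared here. At B3LYP-D3(BJ)/def2-SVP the barrier is 6.8 kcal/mol for the trifluoroacetyl member and 4.0 kcal/mol for the acetyl member; the gap is 2.8 kcal/mol, and the lower barrier is the acetyl member's. At ωB97M-V/def2-TZVP one finds a barrier of 15.9 kcal/mol for the trifluoroacetyl member and of 11.4 kcal/mol for the acetyl member; the gap is 4.5 kcal/mol, and the lower barrier is the acetyl member's. With the change of level the trifluoroacetyl member's barrier moves by +9.1 kcal/mol and the acetyl member's by +7.4 kcal/mol; the gap between the two, counted as the acetyl member's barrier less the trifluoroacetyl member's, changes from -2.8 kcal/mol to -4.5 kcal/mol, by 1.7 kcal/mol. With 189 pairs of 162 reactions of this class counted, a barrier's move has a median size of 7.7 kcal/mol, a gap's move one of 0.8 kcal/mol, and eight of ten gaps move by no more than 1.4 kcal/mol; among the 117 pairs with a called gap at B3LYP-D3(BJ)/def2-SVP the order is the same at ωB97M-V/def2-TZVP for 91, the other way round for none and too close to call for 26; this pair is among those counted. If a further pair of this class is in question, the gap at B3LYP-D3(BJ)/def2-SVP carries over to ωB97M-V/def2-TZVP as it is, within 1.4 kcal/mol in eight cases of ten; a barrier by itself moves by 7.7 kcal/mol in the median, at least twice as far as a gap (0.8 kcal/mol); these numbers leave aside how near either level comes to the truth. This pair's own move of the gap, 1.7 kcal/mol, lies beyond the 1.4 kcal/mol of eight in ten; the acetyl member has the lower barrier at B3LYP-D3(BJ)/def2-SVP and at ωB97M-V/def2-TZVP alike: the order holds.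

How often such an estimate holds was counted on some computed cases of the class; for further cases it may hold less often.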